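`C/[N:9]=[C:7](\c1ccc(-c2ccc(F)cc2)cc1)[N:1]=[N+:4]=[N-:5]`

Bonds to make and break: N9-N5 forms, and it is the one new bond of this step. No bond breaks as drawn. Taking the product with localised double bonds, N9-C7 and N1-N4 each drop to a single bond and C7-N1 gains double-bond character. N4-N5 is a bond of the azide in the reactant and a bond of the ring in the product.

The reactant, with labels, is `C/[N:9]=[C:7](\c1ccc(-c2ccc(F)cc2)cc1)[N:1]=[N+:4]=[N-:5]`. Its central carbon is C7, which has three neighbours: the imine nitrogen N9, the azide nitrogen N1 and an aryl carbon. N9 is double-bonded to C7 and carries a methyl group. The azide runs N1, N4, N5, in that order, with a formal plus charge on N4 and a formal minus charge on the terminal atom N5. So the five atoms N9, C7, N1, N4 and N5 form an open chain, and its two ends are N9 and N5.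

The aryl group on C7 is a phenyl ring with a second phenyl ring in its para position. That second ring has a fluorine para to the link between the rings.

The product is a tetrazole, a five-membered ring of four nitrogens and one carbon, with no formal charges as drawn: `C[n:9]1[c:7](-c2ccc(-c3ccc(F)cc3)cc2)[n:1][n:4][n:5]1`. Going round the ring, the order is N9, C7, N1, N4, N5, then back to N9. The methyl group stays on N9, now a ring nitrogen. The aryl group stays on C7, the only ring carbon, so the two groups end up on neighbouring ring atoms. N1, N4 and N5, the three former azide nitrogens, carry no substituents.

As drawn, this reaction is an azide-tetrazole ring closure; a card of that class is counted over 32 such reactions that we have computed ourselves, each with a path that joins its two ends; all of them start from an N-methylbenzimidoyl azide with a group in the para position. The level is ωB97M-V/def2-TZVP//B3LYP-D3(BJ)/def2-SVP in the gas phase, the energies are electronic, and a barrier counts from the minimum at the reactant end of the path. Eight of ten barriers of the card lie between 13.7 kcal/mol and 13.9 kcal/mol; the median is 13.8 kcal/mol. How far such an estimate carries, the members show: left out in turn and given the median of the others, they are missed by 0.1 kcal/mol on the mean; for 100% of them the estimate lies within two kcal/mol. Made without this reaction, the estimate is 13.8 kcal/mol. The calculation gives a barrier of 13.8 kcal/mol. That lies at the lower edge of the span of the card's middle eight tenths. The estimate came out exactly right, to the tenth; the card's mean error is 0.1 kcal/mol. At the saddle point, for N9-N5 eight of ten of the card's reactions have 2.19 Å to 2.20 Å, the card estimates 2.20 Å, and the calculation gives 2.20 Å. By how far its bonds have changed, this is an early transition state.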